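An amino group and a hydroxyamino group share one carbon in `N[CH:2]([NH:6]O)[CH2:8][OH:9]>>N[CH:2]([OH:9])[CH2:8][NH:6]O`, and the neighbouring carbon carries a hydroxyl group. This step is classed by the bonds that change in it: a carbon-nitrogen bond forms, a carbon-oxygen bond forms, a carbon-nitrogen bond breaks and a carbon-oxygen bond breaks; the other members are steps that start from one molecule, taken from two public data sets and computed anew, that share this pattern. Of a structure only the changing bonds, and which of them have an atom in common, decide on membership; 10 non-hydrogen atoms is the largest member's size.

What is the reactant? It is an open chain of two carbons with three groups on it and with no formal charge. C2 carries the amino nitrogen, one hydrogen and N6. N6 in turn bears one hydrogen and a hydroxyl oxygen. C8 is a methylene carbon bonded to C2 and to O9, the oxygen of the hydroxyl group.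

Which bonds change? C2-N6 breaks and C8-O9 breaks, and in the same step C8-N6 forms and C2-O9 forms. C2 and C8 each take part in one breaking bond and one forming bond, and so do N6 and O9.

What is new in the product? C2 now bears O9 along with the amino nitrogen, which makes the hydroxyl oxygen and the amino nitrogen neighbours on one carbon. C8 now bears N6 with its hydroxyl oxygen.

What do the reacting atoms form at the saddle point? They form a ring of four atoms: C2, N6, C8 and O9.

Electronic energies in the gas phase, barriers from the minimum at the reactant end of the path; both levels on geometries from B3LYP-D3(BJ)/def2-SVP. The barrier of this step: 90.5 kcal/mol at B3LYP-D3(BJ)/def2-SVP; 93.6 kcal/mol at ωB97M-V/def2-TZVP; the move, +3.1 kcal/mol. Eight of ten of the 107 steps of its class computed alike show a move between -1.9 kcal/mol and +6.9 kcal/mol, with a median of +1.4 kcal/mol: this step lies inside that span. A median move of +1.4 kcal/mol is less than the scatter around it: the allowance counts for more than the median; what carries over to a next step computed alike is the barrier at B3LYP-D3(BJ)/def2-SVP plus the class's median, with an allowance of 5.5 kcal/mol, as an estimate of the barrier at ωB97M-V/def2-TZVP: of the steps counted, eight of ten or more bear that out. This step's own barriers, 90.5 kcal/mol at B3LYP-D3(BJ)/def2-SVP and 93.6 kcal/mol at ωB97M-V/def2-TZVP, differ by 3.1 kcal/mol; adding the median gives 91.9 kcal/mol and leaves 1.7 kcal/mol: within the allowance. This step is one of the 107 steps counted.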